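Look at the drawing first: `C[c:2]1[n:3][n:7][cH:1][n:6][n:9]1.CS(=O)(=O)[C:8](C)=[CH2:11]>>CS(=O)(=O)[C@:8]1(C)[C@:2]2(C)[N:3]=[N:7][C@@H:1]([N:6]=[N:9]2)[CH2:11]1`. The left-hand partner is a tetrazine, a six-membered ring of four nitrogens and two carbons. The two carbons stand across the ring from each other. C2 carries a methyl group, and C1 carries a hydrogen. Each has two nitrogen neighbours: N3 and N9 flank C2, while N7 and N6 flank C1. The other partner is an alkene whose two ends differ. C8 carries a methyl group and a methylsulfonyl group, with the sulfur attached directly to that carbon. C11 is a methylene end with two hydrogens.

Now read the product from the same atoms. C2 is bonded to C8, and C1 is bonded to C11. The substituted end of the alkene has gone to the ring carbon with the methyl group, and the methylene end has gone to the ring carbon with the hydrogen. C2-C8 is a new bond, C1-C11 is a new bond, and C8-C11 drops to a single bond. Nothing breaks in this step: all six ring atoms keep the neighbours they had, and all four nitrogens stay in the product. The change in the ring lies in the bond orders. C2-N3, C2-N9, C1-N7 and C1-N6 each drop to a single bond, while N3-N7 and N6-N9 each rise to a double bond.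

The product is bicyclic. C2 and C1 are the bridgeheads, joined by three bridges of two atoms each: N3 and N7, N9 and N6, C8 and C11. C2 and C8 now stand side by side, and neither carries a hydrogen. C1 keeps its hydrogen, and C11 remains a methylene. How high is the barrier on the way to this bicycle?

No structure was relaxed in a solvent: each number there rests on single points at the gas-phase geometries and is set against the gas phase; energies are electronic, at B3LYP-D3(BJ)/def2-SVP, the barrier counted from the complex of the two partners; 0.5 kcal/mol or less counts as about the same. The calculation finds a barrier of 20.9 kcal/mol in the gas phase. For acetonitrile, the conductor-like model lowers the barrier by 0.6 kcal/mol; SMD raises it by 0.1 kcal/mol: the second counts as about the same as in the gas phase. For toluene, the conductor-like model lowers the barrier by 0.4 kcal/mol; SMD raises it by 1.0 kcal/mol: the first counts as about the same as in the gas phase. In the conductor-like model the barrier comes out about the same in acetonitrile and in toluene: 0.2 kcal/mol apart. By charge is meant the IAO charge. The labelled atoms are the tetrazine ring atoms C1, C2, N3, N6, N7 and N9 and the alkene carbons C8 and C11; at them C2-C8 and C1-C11 form, C8-C11, C2-N3, C2-N9, C1-N6 and C1-N7 each drop to a single bond, and N3-N7 and N6-N9 each rise to a double bond. At the transition state the labelled atoms bear about as much charge, signs aside, as at the reactant end of the path: within 0.10 e. In every 100 of the 8,461 steps computed alike whose labelled atoms bear about as much charge, signs aside, at the transition state, within 0.10 e, acetonitrile in the conductor-like model lowers the barrier in 54, raises it in 13 and leaves it about the same in 33: this step belongs to the 54 with the lower barrier; in SMD acetonitrile leaves this step's barrier about the same.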